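Notes to self, one step: `O[O-:7].C#C[CH2:8][N+:1](C)(C)C>>C#C[CH2:8][O:7]O.C[N:1](C)C`.

First thought on seeing these structures: the anion should attack C8 from the back side, and the ammonium group should leave as neutral trimethylamine. The step drawn here, read from left to right, is a bimolecular nucleophilic substitution at an onium salt by an anion. Partner A is `[O-:7]O`, which bears O7, and partner B is `C#C[CH2:8][N+:1](C)(C)C`, which bears N1 and C8.

Reading the drawing: O7 carries the negative charge and is bonded to a second oxygen. C8 is a methylene bonded to N1 and to the alkyne, and N1 carries three methyl groups and the positive charge. O7-C8 forms and C8-N1 breaks, and both products are neutral. The alkyne appears unchanged in the product, now on a carbon bonded to O7. N1 ends up in the amine with its three methyl groups, and the second oxygen keeps its hydrogen.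

The forecaster reasoned that the meeting of anion and cation would leave two neutral products, and that this should make the step favorable. The forecaster judged C8 to be a propargylic position, and it reasoned that the triple bond would stabilize the partly bonded transition state through conjugation. That should lower the barrier relative to a simple alkyl ammonium, much as an allylic or benzylic position would. The forecaster judged the peroxide anion a strong alpha-effect nucleophile, and it thought that the lone pairs on the neighbouring oxygen would raise the energy of the attacking pair. The nitrogen group should be a reasonable leaving group, though the forecaster assumed that cleaving this carbon-nitrogen bond would go less easily than losing a halide. Three of these influences should push the barrier down, and the leaving group should hold it up. From that balance the forecaster inferred one definite figure for the barrier. The forecaster pictured O7-C8 stretched at the transition state, and it pictured C8-N1 elongated from its resting length to the same value. It concluded that the transition state would be central.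

Now the calculation. The path has a single stage, and the saddle point has a single imaginary frequency of 502i cm-1. Which bonds carry the motion there? O7-C8 makes up 48% of the stretching of the two forming and breaking bonds in the imaginary mode, and C8-N1 makes up 52% of the stretching of the two forming and breaking bonds in the imaginary mode.

How long are the two changing bonds? The bond that has to break runs from a C8-N1 distance of 1.52 Å at the reactant end of the path to a C8-N1 distance of 1.98 Å at the transition state. The forecast of 2.05 Å for C8-N1 was 0.07 Å too long, which counts as a hit. The new bond is headed for an O7-C8 distance of 1.43 Å at the product end of the path, against an O7-C8 distance of 2.08 Å at the transition state. The forecast of 2.05 Å for O7-C8 was 0.03 Å too short, which counts as a hit.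

The charges are IAO charges and the bond orders are of Wiberg's kind, in the IAO basis, at B3LYP-D3(BJ)/ma-def2-SVP (with p functions on hydrogen). How far have the bonds come? The optimised structure has O7-C8 with a bond order of 0.32 at the transition state, next to C8-N1 with a bond order of 0.46. O7-C8 has covered 31% of the way to its product bond order, while C8-N1 has covered 49% of the way to its product bond order. The two forming and breaking bonds have made 40% of their change in bond order on average. As to the look of the transition state, the blind forecast that the transition state would be central holds: the transition state is central.

Which way does the charge run between the partners, and how much of it? Partner A has given up 0.33 e of charge at the transition state, and partner B has taken up 0.33 e of charge at the transition state. Atom by atom, the attacking oxygen passes from a charge of -0.74 e on O7 at the reactant end of the path to a charge of -0.57 e on O7 at the transition state. The carbon under attack passes from a charge of -0.19 e on C8 at the reactant end of the path to a charge of -0.09 e on C8 at the transition state. The leaving nitrogen passes from a charge of 0.09 e on N1 at the reactant end of the path to a charge of -0.06 e on N1 at the transition state.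

For the energies, unless something else is named, an energy here is a free energy (harmonic, 1 M) at PBE0-D3(BJ)/def2-TZVP on geometries from B3LYP-D3(BJ)/ma-def2-SVP (with p functions on hydrogen) in a conductor-like polarizable continuum model of acetonitrile and a barrier is counted from the separated molecules; the geometries were optimised in that medium too. Partner A brings the HOMO of partner A at -4.7 eV at B3LYP-D3(BJ)/ma-def2-SVP (with p functions on hydrogen), and partner B brings the LUMO of partner B at -0.6 eV at B3LYP-D3(BJ)/ma-def2-SVP (with p functions on hydrogen). The gap from the HOMO of partner B to the LUMO of partner A at B3LYP-D3(BJ)/ma-def2-SVP (with p functions on hydrogen), 9.7 eV, is larger than the gap from the HOMO of partner A to the LUMO of partner B at B3LYP-D3(BJ)/ma-def2-SVP (with p functions on hydrogen), 4.2 eV. Over the whole step the calculation has a reaction energy that comes to -28.7 kcal/mol in free energy (harmonic, 1 M) between the separate, relaxed molecules of the two sides at PBE0-D3(BJ)/def2-TZVP//B3LYP-D3(BJ)/ma-def2-SVP (with p functions on hydrogen) in a conductor-like polarizable continuum model of acetonitrile.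

What does it cost the two partners to reach the saddle geometry? The electronic distortion energy of partner B at B3LYP-D3(BJ)/ma-def2-SVP (with p functions on hydrogen) in a conductor-like polarizable continuum model of acetonitrile, 24.8 kcal/mol, is larger than that of partner A, 0.6 kcal/mol. Against that stands an electronic interaction energy of -14.7 kcal/mol between the two distorted partners at the transition state at B3LYP-D3(BJ)/ma-def2-SVP (with p functions on hydrogen) in a conductor-like polarizable continuum model of acetonitrile. The 0.6 kcal/mol of electronic energy to distort partner A, the 24.8 kcal/mol of electronic energy to distort partner B and the electronic interaction energy of -14.7 kcal/mol between them add up to the barrier of 10.7 kcal/mol in electronic energy above the separated molecules at B3LYP-D3(BJ)/ma-def2-SVP (with p functions on hydrogen) in a conductor-like polarizable continuum model of acetonitrile.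

How high is the step, then? Last comes a barrier that comes to 14.1 kcal/mol in free energy (harmonic, 1 M) above the separated molecules at PBE0-D3(BJ)/def2-TZVP//B3LYP-D3(BJ)/ma-def2-SVP (with p functions on hydrogen) in a conductor-like polarizable continuum model of acetonitrile. The blind forecast of 23.0 kcal/mol for the barrier in free energy (harmonic, 1 M) above the separated molecules at PBE0-D3(BJ)/def2-TZVP//B3LYP-D3(BJ)/ma-def2-SVP (with p functions on hydrogen) in a conductor-like polarizable continuum model of acetonitrile was 8.9 kcal/mol too high.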